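First the rings and how they are joined. `c1nn(C)c(COc2c(cc3[n:8]([c:4]([n:6]n3)-[c:9]3[c:7]([F:3])ccc[c:2]3[F:1])[n:5]2)C2CCC2)n1`, case A, has a five-membered ring with three nitrogens fused at N8 to a six-membered ring, and N5 is the next atom along from N8 in that six-membered ring. C4 sits in the five-membered ring, between N6 and N8. C4-C9 ties this fused frame to a phenyl ring with fluorines on C2 and C7, the two atoms flanking C9. The six-membered ring also carries a cyclobutyl group and an ether arm ending in a triazole with a methyl group.

`c1(-c2c(OCc3n(ncn3)C)[n:11][n:13]3c2cn[n:17][c:14]3-[c:16]2[c:12](ccc[c:15]2[F:10])F)c(cccc1)F`, case B, builds its frame the other way round: a five-membered ring with two nitrogens, fused at N13 to a six-membered ring with three nitrogens. N11 is bonded to N13 and stays in the five-membered ring, while C14 sits in the six-membered ring, between N13 and N17. C14-C16 leads to a phenyl ring with fluorines on C12 and C15. The five-membered ring holds the same ether arm, plus a fluorophenyl ring.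

Each shows the passage of two linked aromatic rings through one plane. Alike at the moving part: both axes run from a ring carbon flanked by two nitrogens to a phenyl ring with fluorine on both flanks. Different at the moving part: C4 belongs to a five-membered ring, C14 to a six-membered ring. The origin of both geometries and energies is a neural network potential named OrbMol v2. Case A first.

Next to the axis of case A, N8 belongs to a fused ring, N6 is bare, C7 bears a fluorine and C2 bears a fluorine. In the flat form of case A N8 lines up with C2, and N6 with C7. At the saddle point the angle between the two ring planes of case A comes to 0°; it is about 55° before the turn and about 60° after the turn. The torsion angle N8-C4-C9-C7 of case A measures 180° in the transition structure. On the edge where N8 of case A faces C2, the closest contact at the transition state is N5···F1 at 2.54 Å, and where N6 of case A passes C7, N6···F3 closes to 2.54 Å at the saddle. The angle N6-C4-C9 of case A goes from 127° before the turn to 122° at the saddle point and to 128° after the turn. C4-C9 of case A moves from 1.47 Å through 1.48 Å at the transition state to 1.47 Å. The potential approximates ωB97M-V with def2-TZVPD. Now the energies. The measure is gas-phase electronic energy, from the starting minimum. The turn costs a barrier of 9.4 kcal/mol for case A. Each barrier comes from one starting conformer only. The end minus the start of case A comes to 0.1 kcal/mol, and the two count as level.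

Now case B. Of the four atoms beside the axis of case B, N13 belongs to a fused ring, N17 is bare, C12 bears a fluorine and C15 bears a fluorine. In the flat form of case B N13 lines up with C15, and N17 with C12. The twist about C14-C16 of case B reads 3° in the transition state, against about 65° before the turn and about 65° after the turn. At the saddle point, where N13 of case B meets C15, N11···F10 is down to 2.45 Å. The climb reaches a saddle point 19.2 kcal/mol above the start for case B. The end of case B lies at 0.5 kcal/mol against the start, which counts as level.

From case A to case B the barrier goes up by 9.8 kcal/mol. Keep both frames in view when reading that figure: the five-membered ring at C4, the six-membered ring at C14. These molecules differ in more than the groups next to the axis. Last note for both drawings. One way over the top was computed per molecule, and more may exist.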